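Reading `C[Si:2](C)(C)[O:7]/[CH:6]=[CH:3]\[CH:8]=[N:5]\C(F)(F)F>>C[Si:2](C)(C)[N:5](C(F)(F)F)/[CH:8]=[CH:3]\[CH:6]=[O:7]`, the bond to make is N5-Si2 and the bond to break is O7-Si2. The step drawn here, read from left to right, is a 1,5-shift of a silyl group from oxygen to nitrogen.

The molecule on the left is an open chain of five atoms, O7, C6, C3, C8 and N5, with a trimethylsilyl group on O7 at one end and a trifluoromethyl group on N5 at the other. O7 has two single bonds, one to Si2 and one to C6. C6 and C3 share a carbon-carbon double bond, C3 and C8 a single bond, and C8 and N5 a carbon-nitrogen double bond, the imine end of the molecule. C6, C3 and C8 each carry one hydrogen. In the molecule on the right, Si2 has passed from O7 to N5, and the chain ends in an aldehyde. C6-O7 rises to a double bond, and C3-C6 drops to a single bond. C8-C3 rises to a double bond, and N5-C8 drops to a single bond. N5 now has three single bonds, to Si2, to C8 and to the carbon of the trifluoromethyl group. O7 has a single partner, C6.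

Both levels are run on one set of geometries, from B3LYP-D3(BJ)/def2-SVP; a reaction energy is the difference between the reactant and the product, each at its lowest located minimum; the energies are electronic, in the gas phase. This step's reaction energy reads 4.4 kcal/mol at B3LYP-D3(BJ)/def2-SVP and 6.3 kcal/mol at B3LYP-D3(BJ)/def2-TZVP; the shift is +1.9 kcal/mol. In this class, with 38 steps counted, the median shift is +1.5 kcal/mol, with eight of ten between +1.1 kcal/mol and +2.2 kcal/mol; this step, one of those counted, lies inside that span. As to a further step of the class, add 1.5 kcal/mol to the value at B3LYP-D3(BJ)/def2-SVP, and the result estimates that step's reaction energy at B3LYP-D3(BJ)/def2-TZVP, allowing 0.7 kcal/mol, that span's farthest reach from its median; the margin is on the shift between the two levels alone, not on how accurate either level is. For this step the rule yields 4.4 kcal/mol plus 1.5 kcal/mol, that is 5.9 kcal/mol, where B3LYP-D3(BJ)/def2-TZVP gives 6.3 kcal/mol; the two values lie 0.4 kcal/mol apart, inside the margin; if the 1.5 kcal/mol is left out, the gap comes to 1.9 kcal/mol.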